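Student: How high is the barrier for closing this allene diamine to the methylenecyclopropane, and what does the transition state look like?

Tutor: Let us begin with what a forecaster could see, and what not. It had the two drawn structures, `C=[C:6]=[C:4](C)[CH:1](N)[NH2:5]` and `C=[C:6]1[C:4](C)([NH2:5])[CH:1]1N`, the list of bonds that change, and the method and the medium. It saw no number of the calculation. The drawing itself tells us this. C1 carries two amino groups, and one of them is N5. C4 is the allene carbon that bears the methyl group, and C6 is its neighbour in the cumulated chain. On the way to the product C1-N5 breaks, C4-N5 forms and C1-C6 forms, so a three-membered ring appears with an amino group on each of two ring carbons and a methylene group outside the ring.

From there the forecaster reasoned as follows. It expected the amino group that stays on C1 to steady a positive character growing there as N5 leaves. It pictured N5 carrying its electron pair over to C4, so that the transition state should be strongly polarised. The forecaster judged such a separation of charge to be costly without a surrounding medium, and it thought that closing a small ring would add to the cost. On both counts the barrier should be high. The forecaster also assumed that the product would lie above the reactant, and it inferred that the transition state should be late. The migrating nitrogen should then be close to bridging. C1-N5 was expected to be stretched beyond a normal single bond, and C4-N5 was expected to be only slightly closer than that.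

Now to the calculation, starting with the geometry. The reacting atoms form a ring of four atoms at the saddle point, and the optimised structure shows C4-N5 at 1.54 Å at the transition state. For this new link to nitrogen, the forecast of 2.05 Å for C4-N5 is 0.51 Å longer than the calculated value. The bond that has to go starts as C1-N5 at 1.47 Å at the reactant end of the path, and the saddle point has C1-N5 at 1.94 Å at the transition state. The forecast of 2.10 Å for C1-N5 is 0.16 Å longer than the calculated value. The ring-closing contact comes out as C1-C6 at 2.44 Å.

How far has each bond come? A word on the measures is needed here: charges are IAO charges and bond orders are Wiberg bond orders in the IAO basis, at B3LYP-D3(BJ)/def2-SVP. By these measures C4-N5 stands at 79% of its change in bond order at the transition state, and C1-N5 stands at 58% of its change in bond order. For the carbon-carbon closure, C1-C6 stands at 3% of its change in bond order. The motion across the saddle point belongs to a single imaginary frequency of 371i cm-1, and of the stretching of the three forming and breaking bonds in the imaginary mode, C1-N5 makes up 84%. Over the set, on average the three forming and breaking bonds stand at 47% of their change in bond order at the transition state. As to where the saddle point sits on the path, the blind forecast that the transition state would be late does not hold: the transition state is central.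

That leaves your question about the height. The convention is this: unless something else is named, an energy here is an electronic energy at ωB97M-V/def2-TZVP on geometries from B3LYP-D3(BJ)/def2-SVP in the gas phase, and a barrier is counted from the minimum at the reactant end of the path. The two ends of the path are separated by a 10.7 kcal/mol reaction energy in electronic energy between the minima at the two ends of the path at ωB97M-V/def2-TZVP//B3LYP-D3(BJ)/def2-SVP in the gas phase. The climb to the saddle point is a barrier in electronic energy above the minimum at the reactant end of the path at ωB97M-V/def2-TZVP//B3LYP-D3(BJ)/def2-SVP in the gas phase that comes to 68.5 kcal/mol. Set against that number, the blind forecast of 54.0 kcal/mol for the barrier in electronic energy above the minimum at the reactant end of the path at ωB97M-V/def2-TZVP//B3LYP-D3(BJ)/def2-SVP in the gas phase lies 14.5 kcal/mol under the calculated value.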